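Which groups sit on the reacting atoms of `CC[C@H:3](C(C)C)[C:5](=O)[CH:7]=[N+:1]=[N-:2]>>CC[C@H:3](C(C)C)[CH:7]=[C:5]=O.[N:1]#[N:2]`? C3 carries an ethyl group, an isopropyl group and one hydrogen, and it is a stereocentre. Its fourth bond runs to C5, a carbonyl carbon. On its other side C5 is bonded to C7, which bears one hydrogen and the diazo group, made up of N1 and N2. The positive formal charge stands on N1 and the negative one on N2.

As drawn, from left to right, this step is a Wolff rearrangement.

What is each molecule? The left side holds a single molecule, a diazo ketone. The right side holds two. One is a ketene, in which C7 bears C3 and one hydrogen and is doubly bonded to C5, and C5 is doubly bonded to the oxygen. The other is a molecule of dinitrogen, uncharged, made up of N1 and N2.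

Which bonds are new on the right, and which are gone? C3-C7 forms as a new bond. C3-C5 breaks, and C7-N1 breaks. C5-C7 rises to a double bond. N1-N2, drawn double on the left, is drawn triple on the right. On the right C5 has two neighbours, C7 and the oxygen, and N1 has N2 as its one neighbour.

Reaction energies are differences between the separate, relaxed molecules of the two sides; electronic energies in the gas phase are used throughout; one set of geometries, optimised at B3LYP-D3(BJ)/def2-SVP, serves both levels. At M06-2X/def2-TZVP this step's reaction energy is -33.0 kcal/mol; at ωB97M-V/def2-TZVP it is -34.7 kcal/mol, a shift of -1.7 kcal/mol. Over 110 counted steps of this class, the median shift is -1.4 kcal/mol and eight of ten fall between -1.6 kcal/mol and -1.2 kcal/mol; among those counted, this step lies under that span. Given a further step of the class, take 1.4 kcal/mol off the value at M06-2X/def2-TZVP, and the result estimates that step's reaction energy at ωB97M-V/def2-TZVP, allowing 0.2 kcal/mol (how far that span reaches from its median); the margin tells how well the one level can stand in for the other in this class, not how accurate either is. For this step the rule yields -33.0 kcal/mol less 1.4 kcal/mol, that is -34.4 kcal/mol, where ωB97M-V/def2-TZVP gives -34.7 kcal/mol, 0.3 kcal/mol away, outside the margin.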